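`C[N+:7](=[CH2:3])[CH2-:2].N#CC[C:5]#[CH:9]`

As drawn, both reactions share one partner, the ylide `[CH2:3]=[N+:7]([CH2-:2])C`, in which N7 carries a methyl group and a positive formal charge and is joined to the two methylene ends C2 and C3. The other partner is a terminal alkyne, with hydrogen on C9 and the varied group on C5. The cyanomethyl member is drawn as `C[N+:7](=[CH2:3])[CH2-:2].N#CC[C:5]#[CH:9]>>C[N:7]1[CH2:3][CH:9]=[C:5](CC#N)[CH2:2]1`. Two bonds form, C3-C9 and C2-C5, and a five-membered ring closes. In that member, C5 bears a methylene that carries the cyano group. In the other member, the alkyne `[CH:9]#[C:5]c1ccc(Br)cc1` has the 4-bromophenyl ring joined directly to C5. The one change therefore sits on an atom that gains a bond.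

The forecaster reasoned that the ylide would act as the nucleophilic partner. The forecaster argued that the barrier would depend on how readily the alkyne accepts electron density. The 4-bromophenyl group should lower the empty orbital of the alkyne through direct conjugation. The forecaster thought that the cyano group would act only by induction through its methylene. The forecaster expected the 4-bromophenyl member to have the lower barrier, and it also guessed how wide the gap would be.

The level is ωB97M-V/def2-TZVP//B3LYP-D3(BJ)/def2-SVP in the gas phase, the energies are given in electronic energy and a barrier is counted from the separated molecules, unless something else is named. As to the ordering of the two members, the blind forecast that the 4-bromophenyl member would have the lower barrier does not hold: the barrier in electronic energy above the separated molecules at ωB97M-V/def2-TZVP//B3LYP-D3(BJ)/def2-SVP in the gas phase for the cyanomethyl member, -3.7 kcal/mol, is lower than that for the 4-bromophenyl member, -0.9 kcal/mol. The barrier in electronic energy above the separated molecules at ωB97M-V/def2-TZVP//B3LYP-D3(BJ)/def2-SVP in the gas phase of the 4-bromophenyl member lies 2.8 kcal/mol above that of the cyanomethyl member. The blind forecast of 2.0 kcal/mol for the gap by which the 4-bromophenyl member would lie below the other, both barriers taken in electronic energy above the separated molecules at ωB97M-V/def2-TZVP//B3LYP-D3(BJ)/def2-SVP in the gas phase, came out 4.8 kcal/mol too large.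

Each member's transition state comes next, with the reacting atoms in a ring of five atoms. Bond orders are Wiberg bond orders in the IAO basis and charges are IAO charges, at B3LYP-D3(BJ)/def2-SVP. The varied group stands on C5. The bonds to ask about are C2-C5 and its partner C3-C9. At the transition state of the cyanomethyl member, C3-C9 and C2-C5 are about equally far along. The two members are about the same in the share of its change in bond order that C3-C9 has made, the share of its change in bond order that C2-C5 has made, the charge on C3, the charge on C9 and the charge on C5, all at the transition state. The transition state is early in both members. The ylide carbon that meets C5 is C2. Where its charge is concerned, the charge on C2 at the transition state of the 4-bromophenyl member, -0.30 e, is more positive than that at the transition state of the cyanomethyl member, -0.33 e.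

Where the step ends, with the ring closed, the reaction energy in electronic energy between the separate, relaxed molecules of the two sides at ωB97M-V/def2-TZVP//B3LYP-D3(BJ)/def2-SVP in the gas phase for the cyanomethyl member, -90.6 kcal/mol, is lower than that for the 4-bromophenyl member, -87.7 kcal/mol. For the geometry's own level, the barrier in electronic energy above the separated molecules at B3LYP-D3(BJ)/def2-SVP in the gas phase for the 4-bromophenyl member, -4.2 kcal/mol, is higher than that for the cyanomethyl member, -6.3 kcal/mol.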